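The forecaster's first look fell on a ring carbon that carries two groups at once, in this step: `CO[C:2](=O)[C@@:6]1(C)[CH:5]=[CH:4][C:9](c2ncco2)=[CH:3]1>>CO[C:2](=O)[C@@H:5]1[C:6](C)=[CH:3][C:9](c2ncco2)=[CH:4]1`. As drawn, from left to right, this step is a [1,5]-sigmatropic shift of an acyl group around a cyclopentadiene ring.

Reading the drawing takes only a minute. The five-membered ring runs C6, C5, C4, C9, C3 and back to C6. C6 has no hydrogen: it carries a methyl group and the ester group, whose carbonyl carbon is C2. C5 and C3 are the two ring neighbours of C6, and each of them has a hydrogen, as does C4. C9 bears the oxazole ring, and that ring stays on C9 in both drawings. The ring double bonds of the reactant lie between C5 and C4 and between C9 and C3.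

In the step itself, C2-C6 breaks and C2-C5 forms, so the ester group moves by one ring position. C5 ends up holding the ester group and a hydrogen, while C6 keeps its methyl group. The ring bonds change places as well. C6-C3 rises to a double bond and C4-C9 rises to a double bond, while C5-C4 drops to a single bond and C9-C3 drops to a single bond.

The forecaster pictured C2 passing between C5 and C6 in a bridged arrangement. It reasoned that the carbon of the ester would sit roughly evenly over those two ring atoms during the move. The forecaster argued that the carbonyl group would take up electron density from the ring on the way. It concluded that an ester carbon should therefore walk round a ring more readily than a plain alkyl group would.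

The forecaster then turned to the substituents. It reasoned that giving up the quaternary centre at C6 should bring relief, and that a methyl group on a ring double bond should help the product. The forecaster judged that the step should release a moderate amount of energy. From that release it inferred that the transition state would be early, standing before the midpoint of the path. The forecaster expected the breaking C2-C6 bond to be stretched less than the forming C2-C5 bond would still be long. It judged the barrier from two things that should act in the same direction: the easy walk of an ester carbon and the relief at C6.

That is as far as the structures can take anyone, and the rest comes from the calculation. The path runs in one stage. Its saddle point has a single imaginary frequency of 616i cm-1. Of the stretching of the two forming and breaking bonds in the imaginary mode, C2-C5 makes up 51%.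

Start with the bond that has to go, where the calculation has C2-C6 at 1.53 Å at the reactant end of the path. The saddle point has C2-C6 at 1.91 Å at the transition state. The forecast of 2.08 Å for C2-C6 came out 0.17 Å too long.

Now the new bond, which the optimised saddle point shows as C2-C5 at 1.91 Å. The forecast of 2.25 Å for C2-C5 came out 0.34 Å too long. The finished bond stands as C2-C5 at 1.52 Å at the product end of the path. C2-C5 at the transition state, 1.91 Å, and C2-C6, 1.91 Å, are about the same.

Distances tell only part of what happens to the ester carbon, so the bonding comes next. Here by bond order is meant the Wiberg bond order in the IAO basis, by charge the IAO charge, at B3LYP-D3(BJ)/def2-SVP. The saddle point has C2-C5 with a bond order of 0.41 at the transition state and C2-C6 with a bond order of 0.42. Among the ring bonds it has C6-C3 with a bond order of 1.33 and C4-C9 with a bond order of 1.35. Beside them stand C5-C4 with a bond order of 1.38 and C9-C3 with a bond order of 1.38.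

How far has the shift come at this point? C2-C5 has made 43% of its change in bond order, and C2-C6 has made 55% of its change in bond order. On average the two forming and breaking bonds stand at 49% of their change in bond order, with a synchronicity of 0.88 at the transition state. On the look of the transition state, the blind forecast that the transition state would be early does not hold: this is a central transition state.

That leaves the energies. For these, unless something else is named, an energy here is an enthalpy at ωB97M-V/def2-TZVP on geometries from B3LYP-D3(BJ)/def2-SVP in the gas phase, and a barrier is counted from the minimum at the reactant end of the path. The step as a whole comes with a -3.6 kcal/mol reaction energy in enthalpy between the minima at the two ends of the path at ωB97M-V/def2-TZVP//B3LYP-D3(BJ)/def2-SVP in the gas phase. The shift faces a barrier of 28.8 kcal/mol in enthalpy above the minimum at the reactant end of the path at ωB97M-V/def2-TZVP//B3LYP-D3(BJ)/def2-SVP in the gas phase. The blind forecast of 26.0 kcal/mol for the barrier in enthalpy above the minimum at the reactant end of the path at ωB97M-V/def2-TZVP//B3LYP-D3(BJ)/def2-SVP in the gas phase came out 2.8 kcal/mol too low.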